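Which barrier does the step `N#Cc1cccc([C:9]#[N+:7][O-:3])c1.C[C:2]#[C:8]C=O>>C[c:2]1[o:3][n:7][c:9](-c2cccc(C#N)c2)[c:8]1C=O` have at each level of theory when one set of structures serves throughout?

C9-C8 forms between C9, the carbon that carries the cyanophenyl ring, and C8, the alkyne carbon with the formyl group. O3-C2 forms between the terminal oxygen and C2, the alkyne carbon with the methyl group. The drawing marks no bond as broken. C9-N7 and C8-C2 are both drawn triple on the left, and neither is triple in the product. That product holds a ring of five atoms: C2, O3, N7, C9 and C8.

As drawn, from left to right, this step is a 1,3-dipolar cycloaddition of a nitrile oxide to an alkyne.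

The saddle point and the minima on both sides were optimised at B3LYP-D3(BJ)/def2-SVP, and at the saddle point the reacting atoms form a ring. Every other level below is a single point on those structures. How high is the barrier at the level of the optimisation? How far does it shift when the basis set alone is changed, and how far at levels with another functional and another basis set? What reaction energy comes with each?

The level is B3LYP-D3(BJ)/def2-SVP in the gas phase, the energies are given in electronic energy and a barrier is counted from the separated molecules, unless something else is named.

For the level of the optimisation, the calculation gives a 7.3 kcal/mol barrier in electronic energy above the separated molecules at B3LYP-D3(BJ)/def2-SVP in the gas phase. The step as a whole has a reaction energy of -84.9 kcal/mol in electronic energy between the separate, relaxed molecules of the two sides at B3LYP-D3(BJ)/def2-SVP in the gas phase.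

Now the functional stays and the basis set changes. Single points on the same structures come to a 10.1 kcal/mol barrier in electronic energy above the separated molecules at B3LYP-D3(BJ)/def2-TZVP//B3LYP-D3(BJ)/def2-SVP in the gas phase. Going from B3LYP-D3(BJ)/def2-SVP to B3LYP-D3(BJ)/def2-TZVP//B3LYP-D3(BJ)/def2-SVP, in electronic energy in the gas phase, raises the barrier, counted from the separated molecules, by 2.8 kcal/mol. The step as a whole now has a reaction energy of -77.6 kcal/mol in electronic energy between the separate, relaxed molecules of the two sides at B3LYP-D3(BJ)/def2-TZVP//B3LYP-D3(BJ)/def2-SVP in the gas phase.

The next level brings another functional and another basis set. Its single point yields a 12.4 kcal/mol barrier in electronic energy above the separated molecules at M06-2X/6-311+G(d,p)//B3LYP-D3(BJ)/def2-SVP in the gas phase. Going from B3LYP-D3(BJ)/def2-SVP to M06-2X/6-311+G(d,p)//B3LYP-D3(BJ)/def2-SVP, in electronic energy in the gas phase, raises the barrier, counted from the separated molecules, by 5.1 kcal/mol. For the two sides of the step, the same level has a reaction energy of -84.0 kcal/mol in electronic energy between the separate, relaxed molecules of the two sides at M06-2X/6-311+G(d,p)//B3LYP-D3(BJ)/def2-SVP in the gas phase.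

One more functional remains. Its single point yields a 10.9 kcal/mol barrier in electronic energy above the separated molecules at ωB97M-V/def2-TZVP//B3LYP-D3(BJ)/def2-SVP in the gas phase. Going from B3LYP-D3(BJ)/def2-SVP to ωB97M-V/def2-TZVP//B3LYP-D3(BJ)/def2-SVP, in electronic energy in the gas phase, raises the barrier, counted from the separated molecules, by 3.6 kcal/mol. For the two sides of the step, the computed value is a reaction energy of -87.7 kcal/mol in electronic energy between the separate, relaxed molecules of the two sides at ωB97M-V/def2-TZVP//B3LYP-D3(BJ)/def2-SVP in the gas phase.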